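Which bonds have to be made, and which broken? In `N#CC[N:3]=[N+:9]=[N-:8].CN(C)[C:4]#[C:5]C>>CN(C)[c:4]1[n:8][n:9][n:3](CC#N)[c:5]1C`, N3-C5 and N8-C4 must form, and nothing is drawn as breaking outright. C4 carries the dimethylamino group, C5 a methyl group, and N3 the cyanomethyl group. The triple bond C5-C4 becomes a ring bond of the product, and N9-N8 ends up in the ring as well. The product as drawn holds a five-membered ring. As drawn, from left to right, this step is a 1,3-dipolar cycloaddition of an azide to an alkyne.

A sceptic wants three things settled before trusting any figure for this step. What height does the saddle point have? Does that height depend on the kind of energy quoted? Does it depend on the level of theory? A height needs its terms fixed: here the level is ωB97M-V/def2-TZVP//B3LYP-D3(BJ)/def2-SVP in the gas phase, energies are told in electronic energy and a barrier is measured from the complex of the two partners, save where something else is named. On those terms, the step carries a barrier that comes to 28.6 kcal/mol in electronic energy above the complex of the two partners at ωB97M-V/def2-TZVP//B3LYP-D3(BJ)/def2-SVP in the gas phase.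

Is bare electronic energy the whole answer? Vibrations enter with the zero point, and the step then shows a barrier that comes to 28.6 kcal/mol in electronic energy with zero-point energy above the complex of the two partners at ωB97M-V/def2-TZVP//B3LYP-D3(BJ)/def2-SVP in the gas phase. The barrier, counted from the complex of the two partners, moves by 0.0 kcal/mol when electronic energy with zero-point energy takes the place of electronic energy at B3LYP-D3(BJ)/def2-SVP in the gas phase: the two values count as about the same.

Heat comes next. The enthalpy of activation is the difference in enthalpy between the saddle point and the starting minimum, which is the electronic difference plus the zero-point and thermal corrections. With that quantity the step shows a barrier that comes to 27.4 kcal/mol in enthalpy above the complex of the two partners at ωB97M-V/def2-TZVP//B3LYP-D3(BJ)/def2-SVP in the gas phase. The barrier, counted from the complex of the two partners, falls by 1.2 kcal/mol when enthalpy takes the place of electronic energy at B3LYP-D3(BJ)/def2-SVP in the gas phase.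

What does free energy make of the saddle point? The calculation places it at a barrier that comes to 31.3 kcal/mol in free energy (harmonic, 1 atm) above the complex of the two partners at ωB97M-V/def2-TZVP//B3LYP-D3(BJ)/def2-SVP in the gas phase. The barrier, counted from the complex of the two partners, rises by 2.7 kcal/mol when free energy (harmonic, 1 atm) takes the place of electronic energy at B3LYP-D3(BJ)/def2-SVP in the gas phase. Does the handling of the soft vibrations matter? Treated the other way, they leave a barrier that comes to 30.3 kcal/mol in free energy (low modes after Grimme, 1 atm) above the complex of the two partners at ωB97M-V/def2-TZVP//B3LYP-D3(BJ)/def2-SVP in the gas phase. The barrier, counted from the complex of the two partners, rises by 1.7 kcal/mol when free energy (low modes after Grimme, 1 atm) takes the place of electronic energy at B3LYP-D3(BJ)/def2-SVP in the gas phase. The standard state remains to be checked. The harmonic treatment then comes to a barrier that comes to 31.3 kcal/mol in free energy (harmonic, 1 M) above the complex of the two partners at ωB97M-V/def2-TZVP//B3LYP-D3(BJ)/def2-SVP in the gas phase, and the treatment of the low modes to a barrier that comes to 30.3 kcal/mol in free energy (low modes after Grimme, 1 M) above the complex of the two partners at ωB97M-V/def2-TZVP//B3LYP-D3(BJ)/def2-SVP in the gas phase.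

Now hold the geometries fixed and ask what the level alone does. The barrier in electronic energy above the complex of the two partners in the gas phase, always with the saddle point and the minima on both sides as optimised at B3LYP-D3(BJ)/def2-SVP, comes to 24.3 kcal/mol at B3LYP-D3(BJ)/def2-SVP, 23.4 kcal/mol at B3LYP/6-31G(d), 29.2 kcal/mol at M06-2X/6-311+G(d,p), 28.1 kcal/mol at M06-2X/6-31G(d) and 28.6 kcal/mol at ωB97M-V/def2-TZVP. How far does each of these stand from the geometry's own level? Take them one at a time. With B3LYP-D3(BJ)/def2-SVP as the reference, B3LYP/6-31G(d)//B3LYP-D3(BJ)/def2-SVP moves the barrier, counted from the complex of the two partners, by no more than 0.9 kcal/mol, in electronic energy in the gas phase: the two values count as about the same. Next, with B3LYP-D3(BJ)/def2-SVP as the reference, M06-2X/6-31G(d)//B3LYP-D3(BJ)/def2-SVP gives a barrier, counted from the complex of the two partners, that is 3.8 kcal/mol higher, in electronic energy in the gas phase. The remaining comparison runs the same way: with B3LYP-D3(BJ)/def2-SVP as the reference, M06-2X/6-311+G(d,p)//B3LYP-D3(BJ)/def2-SVP gives a barrier, counted from the complex of the two partners, that is 4.9 kcal/mol higher, in electronic energy in the gas phase.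

Where does the step lead? The step has a -67.3 kcal/mol reaction energy in electronic energy between the minima at the two ends of the path at B3LYP-D3(BJ)/def2-SVP in the gas phase. The step also has a -70.3 kcal/mol reaction energy in electronic energy between the minima at the two ends of the path at ωB97M-V/def2-TZVP//B3LYP-D3(BJ)/def2-SVP in the gas phase.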